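`CC(C)(C)[N+:1](=[CH2:6])[O-:3].Br[C:5]#[CH:8]`

The bonds to make, C6-C5 and O3-C8, can be read straight off this scheme: `CC(C)(C)[N+:1](=[CH2:6])[O-:3].Br[C:5]#[CH:8]>>CC(C)(C)[N:1]1[CH2:6][C:5](Br)=[CH:8][O:3]1`. As drawn, from left to right, this step is a 1,3-dipolar cycloaddition of a nitrone to an alkyne.

On the left stands the nitrone `[CH2:6]=[N+:1]([O-:3])C(C)(C)C`. Its nitrogen, N1, carries a tert-butyl group and a formal plus charge, and it is double-bonded to C6, a methylene end with two hydrogens. N1 is also singly bonded to O3, which carries a formal minus charge. The partner is the alkyne `[CH:8]#[C:5]Br`, with bromine on C5 and hydrogen on C8. On the right stands one neutral molecule, `CC(C)(C)[N:1]1[CH2:6][C:5](Br)=[CH:8][O:3]1`, with a five-membered ring made of N1, C6, C5, C8 and O3. New on the product side are C6-C5, a carbon-carbon single bond, and O3-C8, a carbon-oxygen single bond. Nothing has to be broken outright as drawn. C6-N1 drops to a single bond, and C5-C8, the triple bond of the alkyne, is a double bond in the product. The formal charges on N1 and O3 are gone.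

Both levels are run on one set of geometries, from B3LYP-D3(BJ)/def2-SVP; electronic energies in the gas phase are used throughout; reaction energies are differences between the separate, relaxed molecules of the two sides. This step's reaction energy is -47.5 kcal/mol at B3LYP/def2-SVP and -53.7 kcal/mol at B3LYP-D3(BJ)/def2-SVP; the shift is -6.2 kcal/mol. Over 416 counted steps of this class, the median shift is -6.9 kcal/mol, with eight of ten between -8.7 kcal/mol and -5.4 kcal/mol; among those counted, this step lies inside that span. For a further step in this class, its reaction energy at B3LYP/def2-SVP less 6.9 kcal/mol stands for the one at B3LYP-D3(BJ)/def2-SVP, give or take 1.8 kcal/mol, that span's farthest reach from its median; the margin is on the shift between the two levels alone, not on how accurate either level is. For this step the rule yields -47.5 kcal/mol less 6.9 kcal/mol, that is -54.4 kcal/mol, against -53.7 kcal/mol at B3LYP-D3(BJ)/def2-SVP; the difference, 0.7 kcal/mol, is inside the margin.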